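`CCC[C:7]1=[C:3](F)[C:10](=[O:1])[C:6](=[O:2])[O:4]1>>CCC[C:7]([C:3](F)=[C:10]=[O:1])=[O:4].[C-:6]#[O+:2]`

`Fc1ccc([C:7]2=[C:3](F)[C:10](=[O:1])[C:6](=[O:2])[O:4]2)cc1>>[O+:2]#[C-:6].Fc1ccc([C:7](=[O:4])[C:3](F)=[C:10]=[O:1])cc1`

As drawn, from left to right, either reaction is a loss of carbon monoxide from a furan-2,3-dione to an alpha-oxoketene.

What stays the same in the propyl member and the 4-fluorophenyl member is the whole reacting core. Each reactant is built on a five-membered ring of four carbons and one oxygen. Going round it: C7 is double-bonded to C3, C3 carries a fluorine and is bonded to C10, C10 holds O1 as a carbonyl, C6 holds O2 as a carbonyl and sits between C10 and O4, and O4 links back to C7.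

Two bonds break in each reaction, O4-C6 and C6-C10, and no bond forms between atoms that were apart. As drawn, O4-C7 rises to a double bond, C3-C7 drops to a single bond, C10-C3 rises to a double bond and C6-O2 rises to a triple bond. C6 departs with O2 as carbon monoxide. The other product is an open chain: C7 is now a carbonyl carbon holding O4, it is bonded to C3, C3 still carries its fluorine, and C3, C10 and O1 make up the ketene end.

The one group that is changed is the substituent on C7: a propyl chain in the propyl member, a 4-fluorophenyl ring in the 4-fluorophenyl member. C7 lies on neither broken bond. It is bonded to O4, an end of the breaking O4-C6 bond, which puts the group on an atom next to a reacting atom.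

The kind of energy and the medium stay the same throughout: electronic energy, in the gas phase; the zero of both barriers is the reactant at its lowest located minimum; a gap is called only where it is larger than 1.0 kcal/mol; both levels use one set of geometries, optimised at B3LYP-D3(BJ)/def2-SVP.

At M06-2X/def2-TZVP the calculation gives 32.5 kcal/mol for the propyl member and 35.0 kcal/mol for the 4-fluorophenyl member: the two lie 2.5 kcal/mol apart, and the propyl member has the lower barrier.

For the propyl member the barrier at ωB97M-V/def2-TZVP is 31.4 kcal/mol, for the 4-fluorophenyl member it is 33.2 kcal/mol; the propyl member's is the lower by 1.8 kcal/mol.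

From M06-2X/def2-TZVP to ωB97M-V/def2-TZVP the propyl member's barrier moves by -1.1 kcal/mol and the 4-fluorophenyl member's by -1.8 kcal/mol; the gap, the 4-fluorophenyl member's barrier less the propyl member's, goes from +2.5 kcal/mol to +1.8 kcal/mol: a move of 0.7 kcal/mol.

For the 391 pairs counted in this class, which 284 reactions make up, the same change of level moves a barrier by 1.2 kcal/mol in the median and a pair's gap by 0.2 kcal/mol, sizes without sign; eight of ten gaps move by 0.6 kcal/mol or less; where the gap is called at M06-2X/def2-TZVP, in 226 pairs, the order holds at ωB97M-V/def2-TZVP in 213, turns in none and is too close to call in 13; this pair is one of those counted.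

Should a further pair of this class come up, the gap at ωB97M-V/def2-TZVP is estimated as the gap at M06-2X/def2-TZVP, plus or minus 0.6 kcal/mol in eight cases of ten; a barrier by itself moves by 1.2 kcal/mol in the median, at least twice as far as a gap (0.2 kcal/mol); what is counted is what the change of level does to a pair's gap, not the error of either level.

Worked on this pair: a move of 0.7 kcal/mol, beyond the allowance of 0.6 kcal/mol; the propyl member has the lower barrier at M06-2X/def2-TZVP and at ωB97M-V/def2-TZVP alike: the order holds.

How often such an estimate holds was counted on some computed cases of the class; for further cases it may hold less often.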